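The whole fused framework stays the same on both sides of this step: a pyrazole ring with its methyl group, sharing an edge with a seven-membered ring that holds the amide and the sulfur, plus the phenoxyphenyl group on the carbon next to that sulfur. Both stereocentres also stay put.

`[c:7]12[n:1](-[c:2]3[cH:5]ccc[c:8]3[O:6]C)[n:3]c(c1[C@H](S[C@@H](C)C([NH:4]2)=O)c1ccc(Oc2ccccc2)cc1)C`

The moving part is N1-C2, the link from the pyrazole nitrogen N1 to the methoxy-bearing benzene ring. No bond forms or breaks: this is the passage of two joined aromatic rings through one plane. Next to the axis, C8 bears a methoxy group, C5 bears a hydrogen, C7 belongs to a fused ring and N3 is bare. The neural network potential OrbMol v2 yielded the coordinates and energies.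

The forecaster, given only the drawing and the motion, noticed first that H4 on the lactam nitrogen pointed outward toward the aryl ring, held there by the cis amide in the seven-membered ring. It judged the specified passage the easier option, as the lactam side met only H5 and the methoxy met only N3. It still saw a real cost, with H4 and H5 crowding each other and splaying the angles at N1 and C7, and with lone pairs on O6 and N3 meeting face to face, although the methoxy could turn its methyl away. For the start it pictured the rings well twisted, with H4 leaning toward O6 in a weak hydrogen bond or toward the aryl face, which deepened the minimum. That contact was lost on the way through the plane, and it reckoned that the conjugation regained there repaid only a little. It therefore placed the barrier above that of a simple aryl pyrazole with a single ortho group.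

Now for the calculation. The potential was trained to match ωB97M-V with def2-TZVPD. Okay, geometry first. At the saddle point C7 faces C5 and N3 faces C8. The torsion C7-N1-C2-C8 is 177° in the transition state. Before the turn the twist of one ring against the other is about 50°, at the saddle point 3°, after the turn about 50°. Time to check the forecast at the start of the step. On the twist at the start the forecaster named 63°, which is about 13° too wide. Next come the contacts at the two edges of the moving part. Where C7 passes C5, H4···H5 closes to 2.06 Å in the transition structure. Where N3 passes C8, N3···O6 closes to 2.57 Å at the saddle. At the saddle point the angle N3-N1-C2 comes to 121°; it is 120° before the turn and 120° after the turn. Before the turn N1-C2 is 1.42 Å, at the saddle point 1.43 Å, after the turn 1.42 Å. Then follow H4 and O6 through the whole step. At the transition state H4···O6 is 5.6 Å; it is 2.1 Å before the turn and 2.8 Å after the turn.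

On to the energies. Values are gas-phase electronic energy, measured from the first minimum, save where noted. The step takes a barrier of 13.4 kcal/mol in electronic energy. The path was followed from a single starting conformer. The same saddle point also gives a barrier of 12.1 kcal/mol in electronic energy for the way back. The end lies 1.3 kcal/mol above the start in electronic energy. In free energy at 298 K, the end minus the start is 1.4 kcal/mol. Thermal terms turn the forward climb into a free energy barrier of 14.1 kcal/mol at 298 K (low modes treated after Grimme). Verdict time for the forecast. The guess for the barrier in electronic energy, 9.5 kcal/mol, came out 3.9 kcal/mol too low. Last note to self, on the limits of this study. Only this passage was computed, not the one that brings C7 past C8.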